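`CC(=O)[C:6]#[N+:2][O-:8].CC(=O)N[CH:3]=[CH2:5]`

Two bonds have to be made, C6-C5 and O8-C3. No bond of either molecule has to be broken outright. The carbon-nitrogen triple bond C6-N2 drops to a double bond, and the alkene bond C5-C3 drops to a single bond. The partners are `CC(=O)[C:6]#[N+:2][O-:8]`, in which an acetyl group stands on C6 and the chain C6, N2, O8 carries a formal positive charge on N2 and a formal negative charge on O8, and `CC(=O)N[CH:3]=[CH2:5]`, in which the acetamido nitrogen stands on C3 while C5 is an unsubstituted methylene end. The drawn product `CC(=O)N[C@@H:3]1[O:8][N:2]=[C:6](C(C)=O)[CH2:5]1` is a ring of five atoms, in which C3 holds both the ring oxygen and the amide nitrogen and C5 has become a ring methylene group next to C6. At the saddle point the reacting atoms C6, N2, O8, C3 and C5 form a ring of five atoms.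

The saddle point and the minima on both sides were optimised at B3LYP-D3(BJ)/def2-SVP, and every other level enters as a single point on those geometries. How high does the saddle point stand above the two separate partners? What does each of the other levels give for the same stationary points? As a convention for what comes next, the level is B3LYP-D3(BJ)/def2-SVP in the gas phase and the energies are given in electronic energy, unless something else is named; a barrier is counted from the separated molecules.

At the geometry's own level the cycloaddition has a 5.2 kcal/mol barrier in electronic energy above the separated molecules at B3LYP-D3(BJ)/def2-SVP in the gas phase. The single points come next, one level at a time, and they open with a 4.0 kcal/mol barrier in electronic energy above the separated molecules at B3LYP-D3(BJ)/6-31G(d)//B3LYP-D3(BJ)/def2-SVP in the gas phase. The level after it gives an 8.2 kcal/mol barrier in electronic energy above the separated molecules at B3LYP-D3(BJ)/def2-TZVP//B3LYP-D3(BJ)/def2-SVP in the gas phase. The next level in line returns a 12.9 kcal/mol barrier in electronic energy above the separated molecules at M06-2X/def2-TZVP//B3LYP-D3(BJ)/def2-SVP in the gas phase. The remaining level provides a 9.3 kcal/mol barrier in electronic energy above the separated molecules at ωB97X-D/def2-SVP//B3LYP-D3(BJ)/def2-SVP in the gas phase.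

How does the energy of the closed ring stand relative to the separate partners? The optimisation level assigns a -46.7 kcal/mol reaction energy in electronic energy between the separate, relaxed molecules of the two sides at B3LYP-D3(BJ)/def2-SVP in the gas phase. The two levels that come next lead to a -50.7 kcal/mol reaction energy in electronic energy between the separate, relaxed molecules of the two sides at B3LYP-D3(BJ)/6-31G(d)//B3LYP-D3(BJ)/def2-SVP in the gas phase and to a -42.7 kcal/mol reaction energy in electronic energy between the separate, relaxed molecules of the two sides at B3LYP-D3(BJ)/def2-TZVP//B3LYP-D3(BJ)/def2-SVP in the gas phase. The last two levels come to a -50.5 kcal/mol reaction energy in electronic energy between the separate, relaxed molecules of the two sides at M06-2X/def2-TZVP//B3LYP-D3(BJ)/def2-SVP in the gas phase and a -53.5 kcal/mol reaction energy in electronic energy between the separate, relaxed molecules of the two sides at ωB97X-D/def2-SVP//B3LYP-D3(BJ)/def2-SVP in the gas phase.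

What remains is the distance of each barrier from that of the geometry's own level, in the same order of levels. Set against B3LYP-D3(BJ)/def2-SVP, B3LYP-D3(BJ)/6-31G(d)//B3LYP-D3(BJ)/def2-SVP lowers the barrier, counted from the separated molecules, by 1.3 kcal/mol, both in electronic energy in the gas phase. Set against B3LYP-D3(BJ)/def2-SVP, B3LYP-D3(BJ)/def2-TZVP//B3LYP-D3(BJ)/def2-SVP raises the barrier, counted from the separated molecules, by 3.0 kcal/mol, both in electronic energy in the gas phase. Set against B3LYP-D3(BJ)/def2-SVP, M06-2X/def2-TZVP//B3LYP-D3(BJ)/def2-SVP raises the barrier, counted from the separated molecules, by 7.7 kcal/mol, both in electronic energy in the gas phase. Set against B3LYP-D3(BJ)/def2-SVP, ωB97X-D/def2-SVP//B3LYP-D3(BJ)/def2-SVP raises the barrier, counted from the separated molecules, by 4.1 kcal/mol, both in electronic energy in the gas phase.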